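Notes on one small ring, `O=[C:6]1[CH2:2]/[C:8](=C\OC(F)(F)F)[O:9]1`. Start with what the drawing gives. The ring is four-membered: C6, C2, C8 and O9. C6 is a carbonyl carbon and carries the exocyclic oxygen. C2 is a bare methylene between C6 and C8. O9 bridges C6 and C8. C8 carries a double bond out of the ring, and the carbon at the far end of that double bond bears the trifluoromethoxy group.

Both ways of taking this ring apart cut two ring bonds lying across from each other. Loss of carbon dioxide is `O=[C:6]1[CH2:2]/[C:8](=C\OC(F)(F)F)[O:9]1>>O=[C:6]=[O:9].FC(F)(F)OC=[C:8]=[CH2:2]`: C2-C6 breaks and O9-C8 breaks, leaving `O=C=O` and the allene `C=C=COC(F)(F)F`. Loss of a ketene is `O=[C:6]1[CH2:2]/[C:8](=C\OC(F)(F)F)[O:9]1>>O=[C:6]=[CH2:2].FC(F)(F)OC=[C:8]=[O:9]`: C2-C8 breaks and C6-O9 breaks, leaving the parent ketene `C=C=O` and the substituted ketene `O=C=COC(F)(F)F`, which keeps the trifluoromethoxy group.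

What would one guess from the drawing alone? The forecaster reasoned that C6-O9 would be the weakest bond in the ring. It pictured both ketene fragments building up smoothly as the ring opened. The forecaster argued that O9-C8 would be reinforced by conjugation with the exocyclic double bond. It thought that turning C8 into the central carbon of an allene would demand a reorganization that the ring would resist. The forecaster judged that the allene would be relatively high in energy despite the very stable carbon dioxide beside it. The forecaster expected that the ketene loss would have the lower barrier and that the gap between the two would be clear.

What follows is electronic energy at ωB97M-V/def2-TZVP on geometries from B3LYP-D3(BJ)/def2-SVP in the gas phase wherever nothing else is named, with each barrier counted from the reactant at its lowest located minimum. On the ordering of the two barriers, the blind forecast that the loss of a ketene path would have the lower barrier holds: the barrier in electronic energy above the reactant at its lowest located minimum at ωB97M-V/def2-TZVP//B3LYP-D3(BJ)/def2-SVP in the gas phase on the loss of carbon dioxide path, 56.0 kcal/mol, is higher than that on the loss of a ketene path, 44.4 kcal/mol. The blind forecast of 10.0 kcal/mol for the gap by which the loss of a ketene path would lie below the other, both barriers taken in electronic energy above the reactant at its lowest located minimum at ωB97M-V/def2-TZVP//B3LYP-D3(BJ)/def2-SVP in the gas phase, came out 1.6 kcal/mol too small, which counts as a hit.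

Now the saddle points, one at a time, starting with the carbon dioxide path. Bond orders are Wiberg bond orders in the IAO basis, at B3LYP-D3(BJ)/def2-SVP. The optimised structure has C2-C6 at 1.87 Å and O9-C8 at 2.05 Å at the transition state of the loss of carbon dioxide path. Counting by bond order, C2-C6 stands at 51% of its change in bond order, and O9-C8 stands at 75% of its change in bond order. Note for later: at the transition state of the loss of carbon dioxide path, O9-C8 is further along than C2-C6, and the transition state of the loss of carbon dioxide path is late.

Same questions for the ketene path. Its saddle point has C2-C8 at 1.63 Å and C6-O9 at 2.39 Å at the transition state of the loss of a ketene path. By bond order, C2-C8 stands at 26% of its change in bond order, and C6-O9 stands at 85% of its change in bond order. Here at the transition state of the loss of a ketene path, C2-C8 is less advanced than C6-O9, and the transition state of the loss of a ketene path is central.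

With both saddle points in hand, the loss of a ketene path is favoured over the loss of carbon dioxide path, of the paths computed, and the barrier in electronic energy above the reactant at its lowest located minimum at ωB97M-V/def2-TZVP//B3LYP-D3(BJ)/def2-SVP in the gas phase of the loss of a ketene path lies 11.6 kcal/mol below that of the loss of carbon dioxide path.

Next, the product sides: the reaction energy in electronic energy between the separate, relaxed molecules of the two sides at ωB97M-V/def2-TZVP//B3LYP-D3(BJ)/def2-SVP in the gas phase on the loss of carbon dioxide path, 0.9 kcal/mol, is lower than that on the loss of a ketene path, 35.0 kcal/mol.

One more look at the two barriers, back at the level of the geometries: the barrier in electronic energy above the reactant at its lowest located minimum at B3LYP-D3(BJ)/def2-SVP in the gas phase on the loss of a ketene path, 44.1 kcal/mol, is lower than that on the loss of carbon dioxide path, 52.3 kcal/mol.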